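As drawn, `C=C/[CH:4]=[N+:2](/C)[O-:3].O=C/[CH:9]=[CH:6]/C(F)(F)F>>C=C[C@H:4]1[N:2](C)[O:3][C@H:6](C(F)(F)F)[C@H:9]1C=O` puts a vinyl group on C4, a methyl group on N2, a formal positive charge on N2 and a formal negative charge on O3. On the other partner, C9 carries a formyl group and C6 a trifluoromethyl group. As drawn, from left to right, this step is a 1,3-dipolar cycloaddition of a nitrone to an alkene. C4-C9 and O3-C6 form, while C4-N2 and C9-C6 each drop to a single bond. The product holds a five-membered ring of C4, N2, O3, C6 and C9. The transition state treated here is the exo one, with the formyl group s-trans to the C9-C6 double bond, and its reacting atoms form a ring of five atoms.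

The forecaster reasoned that the formyl group would lower the empty orbital of the alkene and speed the addition. The trifluoromethyl group on C6 should hinder the arrival of O3. Conjugation of the nitrone with the vinyl group should stabilize the starting molecule and cost some activation. The forecaster reasoned that gaining the new sigma bonds at the expense of the pi bonds and the charge separation of the nitrone would be strongly favourable. Loss of conjugation in both partners and the closing of a ring should stand against that gain.

Unless something else is named, an energy here is an electronic energy at ωB97M-V/def2-TZVP on geometries from B3LYP-D3(BJ)/def2-SVP in the gas phase and a barrier is counted from the separated molecules. The calculation arrives at a barrier that comes to 7.9 kcal/mol above the separated molecules, in electronic energy at ωB97M-V/def2-TZVP//B3LYP-D3(BJ)/def2-SVP in the gas phase. On the height of the saddle point, the blind forecast of 14.0 kcal/mol for the barrier in electronic energy above the separated molecules at ωB97M-V/def2-TZVP//B3LYP-D3(BJ)/def2-SVP in the gas phase lies 6.1 kcal/mol over the calculated value.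

Zero-point vibration comes first, with a barrier that comes to 9.1 kcal/mol above the separated molecules, in electronic energy with zero-point energy at ωB97M-V/def2-TZVP//B3LYP-D3(BJ)/def2-SVP in the gas phase. Enthalpy is next and yields a barrier that comes to 8.5 kcal/mol above the separated molecules, in enthalpy at ωB97M-V/def2-TZVP//B3LYP-D3(BJ)/def2-SVP in the gas phase. Harmonic free energy then gives a barrier that comes to 23.0 kcal/mol above the separated molecules, in free energy (harmonic, 1 atm) at ωB97M-V/def2-TZVP//B3LYP-D3(BJ)/def2-SVP in the gas phase. The treatment of low modes after Grimme gives each vibration an entropy between that of a harmonic oscillator and that of a free rotor, closer to the rotor the softer the vibration, and it leaves zero-point energy and enthalpy harmonic. With that treatment the saddle point stands at a barrier that comes to 23.5 kcal/mol above the separated molecules, in free energy (low modes after Grimme, 1 atm) at ωB97M-V/def2-TZVP//B3LYP-D3(BJ)/def2-SVP in the gas phase. The other standard state appears in a barrier that comes to 21.1 kcal/mol above the separated molecules, in free energy (harmonic, 1 M) at ωB97M-V/def2-TZVP//B3LYP-D3(BJ)/def2-SVP in the gas phase. Treating the low modes on that standard state gives a barrier that comes to 21.6 kcal/mol above the separated molecules, in free energy (low modes after Grimme, 1 M) at ωB97M-V/def2-TZVP//B3LYP-D3(BJ)/def2-SVP in the gas phase.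

The structures can also be carried over to other methods: keeping the structures of the saddle point and of the minima on both sides as B3LYP-D3(BJ)/def2-SVP gave them, the barrier in electronic energy above the separated molecules in the gas phase is 4.0 kcal/mol at B3LYP-D3(BJ)/def2-SVP, 13.5 kcal/mol at B3LYP/6-31G(d), 3.8 kcal/mol at B3LYP-D3(BJ)/6-31G(d), 7.8 kcal/mol at PBE0-D3(BJ)/def2-TZVP and 7.9 kcal/mol at ωB97M-V/def2-TZVP. Turning to the shifts, with B3LYP-D3(BJ)/def2-SVP as the reference, B3LYP/6-31G(d)//B3LYP-D3(BJ)/def2-SVP gives a barrier, counted from the separated molecules, that is 9.5 kcal/mol higher, in electronic energy in the gas phase. In the same comparison, with B3LYP-D3(BJ)/def2-SVP as the reference, B3LYP-D3(BJ)/6-31G(d)//B3LYP-D3(BJ)/def2-SVP moves the barrier, counted from the separated molecules, by no more than 0.2 kcal/mol, in electronic energy in the gas phase: the two values count as about the same. Last in that comparison, with B3LYP-D3(BJ)/def2-SVP as the reference, PBE0-D3(BJ)/def2-TZVP//B3LYP-D3(BJ)/def2-SVP gives a barrier, counted from the separated molecules, that is 3.8 kcal/mol higher, in electronic energy in the gas phase.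

The path ends with a reaction energy of -10.5 kcal/mol between the minima at the two ends of the path, in electronic energy at B3LYP-D3(BJ)/def2-SVP in the gas phase. The step yields a reaction energy of -20.1 kcal/mol between the minima at the two ends of the path, in electronic energy at ωB97M-V/def2-TZVP//B3LYP-D3(BJ)/def2-SVP in the gas phase. It also has a reaction energy of -27.7 kcal/mol between the separate, relaxed molecules of the two sides, in electronic energy at ωB97M-V/def2-TZVP//B3LYP-D3(BJ)/def2-SVP in the gas phase. The blind forecast of -30.0 kcal/mol for the reaction energy in electronic energy between the separate, relaxed molecules of the two sides at ωB97M-V/def2-TZVP//B3LYP-D3(BJ)/def2-SVP in the gas phase lies 2.3 kcal/mol under the calculated value.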